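`CS[C:7]([O:5][CH2:9][CH:6]=[CH2:2])=[CH2:4]`

Notes to self on what "the barrier" means for this rearrangement. The bonds: C4-C2 forms and O5-C9 breaks, all within `CS[C:7]([O:5][CH2:9][CH:6]=[CH2:2])=[CH2:4]`, giving `CS[C:7](=[O:5])[CH2:4][CH2:2][CH:6]=[CH2:9]`. Around them the drawn orders shift. C7-O5 rises to a double bond, and C9-C6 rises to a double bond as well. C4-C7 drops to a single bond, and C6-C2 drops to a single bond. The reacting atoms C4, C7, O5, C9, C6 and C2 close a ring of six at the transition state, and the optimised saddle point has the boat shape. The methylthio group on C7 is carried along unchanged.

Questions I want answered here. How high is the saddle point? How does that number move when the kind of energy is changed? Does it matter from which minimum I count?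

Convention, so that I do not mix things up later: barriers are counted from the reactant at its lowest located minimum; unless something else is named they are given in electronic energy, in the gas phase, at ωB97M-V/def2-TZVP//B3LYP-D3(BJ)/def2-SVP.

In that convention the calculation finds a 29.9 kcal/mol barrier in electronic energy above the reactant at its lowest located minimum at ωB97M-V/def2-TZVP//B3LYP-D3(BJ)/def2-SVP in the gas phase. That is the bare number, and every other one below belongs to the same saddle point.

Starting point next. There is only one molecule, but the path from the saddle point ends in a minimum of its own on the reactant side. Counted from there, the same saddle point stands as a 27.6 kcal/mol barrier in electronic energy above the minimum at the reactant end of the path at ωB97M-V/def2-TZVP//B3LYP-D3(BJ)/def2-SVP in the gas phase. Always write down which of these two zeros a quoted value uses.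

Now the kinds of energy. With vibrations at their ground level included, going from electronic energy to electronic energy with zero-point energy at B3LYP-D3(BJ)/def2-SVP in the gas phase lowers the barrier, counted from the reactant at its lowest located minimum, by 1.2 kcal/mol. The result is a 28.7 kcal/mol barrier in electronic energy with zero-point energy above the reactant at its lowest located minimum at ωB97M-V/def2-TZVP//B3LYP-D3(BJ)/def2-SVP in the gas phase.

The enthalpy of activation is the enthalpy of the transition state minus that of the reactant, with the thermal contributions of both included. For this step, going from electronic energy to enthalpy at B3LYP-D3(BJ)/def2-SVP in the gas phase lowers the barrier, counted from the reactant at its lowest located minimum, by 1.6 kcal/mol. The computed value is a 28.3 kcal/mol barrier in enthalpy above the reactant at its lowest located minimum at ωB97M-V/def2-TZVP//B3LYP-D3(BJ)/def2-SVP in the gas phase.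

What does the treatment of the low modes do to the free energy? With them handled after Grimme, I get a 29.4 kcal/mol barrier in free energy (low modes after Grimme, 1 atm) above the reactant at its lowest located minimum at ωB97M-V/def2-TZVP//B3LYP-D3(BJ)/def2-SVP in the gas phase. What about the standard state? There the entry is a 29.4 kcal/mol barrier in free energy (low modes after Grimme, 1 M) above the reactant at its lowest located minimum at ωB97M-V/def2-TZVP//B3LYP-D3(BJ)/def2-SVP in the gas phase.

The plain harmonic number is the one to quote by default: a 29.6 kcal/mol barrier in free energy (harmonic, 1 atm) above the reactant at its lowest located minimum at ωB97M-V/def2-TZVP//B3LYP-D3(BJ)/def2-SVP in the gas phase.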